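The forecaster thought at once of a hydrogen hopping between two carbons that are tied to one another through a single oxygen. What it had before it was the reactant `[H]/N=[C:9](/C)[O:2][CH2:4]O` and the two products, `O[CH:4]=[O:2]` and `[H]/N=[CH:9]/C`.

The drawn structures say this much. In the reactant O2 sits between C9 and C4. C9 also carries the methyl group and the double bond to nitrogen. C4 carries a hydroxyl group and H4. In the products the former H4 is bonded to C9, and O2 belongs to C4 alone. So C9-H4 forms, C4-H4 breaks and C9-O2 breaks, and C4-O2 rises to a double bond. The four reacting atoms, C4, H4, C9 and O2, form a ring of four atoms at the transition state.

The forecaster reasoned that such a tight four-atom hydrogen transfer should be costly. It argued that the hydrogen would have to bridge two carbons kept close by one oxygen. It thought that the lone pair on the oxygen would overlap poorly with the carbonyl group being made. Against that, the forecaster expected some help from the hydroxyl group on C4, which it thought would push electron density toward the leaving hydrogen and make it hydride-like. The forecaster judged that C9 should accept a hydride reasonably, since in its view the nitrogen could take up charge. The methyl group was thought to matter hardly at all. The forecaster concluded that the barrier would be high, though it expected it to come in under that of a plain alkyl shift of the same kind. The forecaster assumed that the two sides would lie close in energy, so it expected a central transition state. It pictured the hydrogen roughly between the two carbons, and it expected it to sit somewhat closer to C4.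

The energies are electronic energies at B3LYP-D3/TZVP in the gas phase, each side as the set optimised it, each molecule on its own: the energies and the saddle point come from the RGD1 data set, which assigned the saddle point to this reaction with a trained classifier and reports no path followed from it at a DFT level. Ours are the bond orders (Wiberg, IAO basis) and the IAO charges, at B3LYP-D3(BJ)/def2-SVP on the set's geometries.

Now to the geometry of the four-atom ring. The saddle point shows 1.48 Å for C9-H4 and 1.31 Å for C4-H4 and 1.96 Å for C9-O2 at the transition state. For the two bonds to hydrogen, C9-H4 at the transition state, 1.48 Å, is longer than C4-H4, 1.31 Å. The bond orders tell how much bonding is present in each contact: the calculation gives a bond order of 0.31 for C9-H4 at the transition state, a bond order of 0.52 for C4-H4 and a bond order of 0.32 for C9-O2. The bond that turns into the carbonyl group has a bond order of 1.23 for C4-O2. On how far each bond has come: C9-H4 has made 33% of its change in bond order, and C4-H4 has made 44% of its change in bond order. For the carbon-oxygen bond that breaks, C9-O2 has made 69% of its change in bond order. Comparing the two breaking bonds, C9-O2 is further along than C4-H4 at the transition state. Across the set, on average the three forming and breaking bonds stand at 49% of their change in bond order at the transition state. As for the hydride-like picture of the hydrogen, the charges come out as 0.04 e on H4 and 0.31 e on C9.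

Next the energies. The calculation gives a barrier of 74.4 kcal/mol above the reactant. The two sides are separated by a reaction energy that comes to 11.2 kcal/mol. For the way back the calculation gives a 63.2 kcal/mol reverse barrier above the separate products.

Now the verdicts, item by item. On the height of the climb: the blind forecast of 52.0 kcal/mol for the barrier was 22.4 kcal/mol too low. On the position of the saddle point: the blind forecast that the transition state would be central holds: the saddle point is central. On the forming bond to hydrogen: the blind forecast of 1.45 Å for C9-H4 at the transition state was 0.03 Å too short, which counts as a hit. On the breaking bond to hydrogen: the forecast of 1.35 Å for C4-H4 was 0.04 Å too long, which counts as a hit.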